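The ring of `CC(=O)O[C:6]1=[CH:3][CH2:4]N(C)[CH2:7]1` has five atoms. Its nitrogen carries a methyl group and is flanked by C4 and C7, two saturated carbons, with H4 on C4 and H7 on C7. C6 bears the oxygen of an acetate ester group. It is bonded to C7 on one side and double-bonded to C3 on the other, and C3 is joined to C4.

What happens to these atoms? The reaction as drawn is `CC(=O)O[C:6]1=[CH:3][CH2:4]N(C)[CH2:7]1>>CC(=O)O[c:6]1[cH:3][cH:4]n(C)[cH:7]1.[H][H]`. The step drawn here, read from left to right, is a loss of dihydrogen from a five-membered ring (a 1,4-elimination across the ring). H4-C4 and C7-H7 break, H4-H7 forms, and C4-C3 and C6-C7 gain double-bond character while C3-C6 loses some.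

What should this cost? The forecaster reasoned that H4-C4 and C7-H7 would be strong bonds that have to stretch substantially before the new H4-H7 bond pays anything back. It thought that the nitrogen and the ester oxygen would help only a little. Over the whole step the forecaster reasoned that swapping those two bonds for H4-H7 and one pi bond would cost energy, and that the gain from the new ring would fall short of repaying it.

How high is the climb? The level is ωB97M-V/def2-TZVP//B3LYP-D3(BJ)/def2-SVP in the gas phase and the energies are given in electronic energy, unless something else is named; a barrier is counted from the reactant at its lowest located minimum. The calculation gives a 50.0 kcal/mol barrier in electronic energy above the reactant at its lowest located minimum at ωB97M-V/def2-TZVP//B3LYP-D3(BJ)/def2-SVP in the gas phase. The blind forecast of 47.0 kcal/mol for the barrier in electronic energy above the reactant at its lowest located minimum at ωB97M-V/def2-TZVP//B3LYP-D3(BJ)/def2-SVP in the gas phase came out 3.0 kcal/mol too low.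

Where else can the count begin? The path has a minimum of its own at the reactant end, and that start gives a 49.3 kcal/mol barrier in electronic energy above the minimum at the reactant end of the path at ωB97M-V/def2-TZVP//B3LYP-D3(BJ)/def2-SVP in the gas phase.

What does the choice of level do to the same saddle point? With the saddle point and the minima on both sides kept as optimised at B3LYP-D3(BJ)/def2-SVP, the barrier in electronic energy above the reactant at its lowest located minimum in the gas phase comes to 47.4 kcal/mol at B3LYP-D3(BJ)/def2-SVP, 48.3 kcal/mol at B3LYP-D3(BJ)/def2-TZVP, 51.4 kcal/mol at M06-2X/6-311+G(d,p), 51.3 kcal/mol at ωB97X-D/def2-TZVP and 50.0 kcal/mol at ωB97M-V/def2-TZVP. Staying with the same functional, in electronic energy in the gas phase, the change from B3LYP-D3(BJ)/def2-SVP to B3LYP-D3(BJ)/def2-TZVP//B3LYP-D3(BJ)/def2-SVP moves the barrier, counted from the reactant at its lowest located minimum, by 0.9 kcal/mol, which counts as about the same. Switching to another functional, in electronic energy in the gas phase, the change from B3LYP-D3(BJ)/def2-SVP to M06-2X/6-311+G(d,p)//B3LYP-D3(BJ)/def2-SVP raises the barrier, counted from the reactant at its lowest located minimum, by 4.0 kcal/mol. A further functional completes the set: in electronic energy in the gas phase, the change from B3LYP-D3(BJ)/def2-SVP to ωB97X-D/def2-TZVP//B3LYP-D3(BJ)/def2-SVP raises the barrier, counted from the reactant at its lowest located minimum, by 4.0 kcal/mol.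

What remains is the energy of the whole step, from the ring to the two products. Here the computed value is an 8.0 kcal/mol reaction energy in electronic energy between the separate, relaxed molecules of the two sides at ωB97M-V/def2-TZVP//B3LYP-D3(BJ)/def2-SVP in the gas phase. The blind forecast of 5.0 kcal/mol for the reaction energy in electronic energy between the separate, relaxed molecules of the two sides at ωB97M-V/def2-TZVP//B3LYP-D3(BJ)/def2-SVP in the gas phase came out 3.0 kcal/mol too low.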